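Here is today's step on the board: `CC[B:8](C)[CH2:5][C:2]#[N:3]>>CC[B:8](C)[N:3]=[C:2]=[CH2:5]`.

The first thing the forecaster thought about was the empty p orbital on the boron. What can you read off the drawing yourself? On the left, B8 carries an ethyl group and a methyl group, and its third bond goes to C5, the methylene carbon that holds the cyano group. On the right, the same boron stands on N3, and the chain C5, C2, N3 has two cumulated double bonds. B8-C5 breaks and B8-N3 forms. In the same step, C5-C2 rises to a double bond and C2-N3 drops to a double bond.

As drawn, from left to right, this step is a 1,3 shift of boron from carbon to nitrogen in alpha-boryl nitriles.

What did the forecaster make of that orbital? It reasoned that negative charge would gather on C5 as B8-C5 stretched. It reasoned that N3 would then hand its lone pair to the boron.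

How hard should all this be? The forecaster reasoned that an accepting orbital on the moving group would make the shift fairly easy. The bend at C2 and the partial breaking of a fairly strong boron-carbon bond would still cost energy, the forecaster thought.

And the transition state? The forecaster expected it to sit about midway between the two ends. It expected boron to stand at roughly equal distance from C5 and N3. B8-C5 should be stretched past its normal value, and B8-N3 should still be longer than a normal single bond from boron to nitrogen.

Now put the pencil down, turn to the calculation, and take one question at a time.

How high is the climb? You need the conventions for every energy that comes: unless something else is named, barriers are counted from the reactant at its lowest located minimum and given in free energy (harmonic, 1 M), in the gas phase, at ωB97X-D/def2-TZVP//B3LYP-D3(BJ)/def2-SVP. With those in place, the calculation gives a 30.7 kcal/mol barrier in free energy (harmonic, 1 M) above the reactant at its lowest located minimum at ωB97X-D/def2-TZVP//B3LYP-D3(BJ)/def2-SVP in the gas phase. The blind forecast of 24.0 kcal/mol for the barrier in free energy (harmonic, 1 M) above the reactant at its lowest located minimum at ωB97X-D/def2-TZVP//B3LYP-D3(BJ)/def2-SVP in the gas phase proved 6.7 kcal/mol too low.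

Where does the step end up, compared with where it began? The balance of the step is a reaction energy that comes to -0.1 kcal/mol in free energy (harmonic, 1 M) between the reactant and the product, each at its lowest located minimum at ωB97X-D/def2-TZVP//B3LYP-D3(BJ)/def2-SVP in the gas phase.

What lies along the road between those two ends? The path has a single stage. At its top stands a transition state with a single imaginary frequency of 280i cm-1.

Now the distances, and you can start with the breaking bond. The path opens with B8-C5 at 1.60 Å at the reactant end of the path, and the transition state has B8-C5 at 2.11 Å at the transition state. For the boron-carbon distance, the forecast of 1.95 Å for B8-C5 proved 0.16 Å too short.

What about the forming bond? The path closes with B8-N3 at 1.40 Å at the product end of the path, and the transition state has B8-N3 at 1.70 Å at the transition state. The forecast of 1.85 Å for B8-N3 proved 0.15 Å too long, which counts as a hit. Against the guess of roughly equal distances, though, boron stands closer to N3 than to C5 at the transition state.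

How is the motion over the top shared out? B8-C5 makes up 79% of the stretching of the two forming and breaking bonds in the imaginary mode, and B8-N3 makes up 21% of the stretching of the two forming and breaking bonds in the imaginary mode.

Distances are one measure of progress and bond orders are another; here by bond order is meant the Wiberg bond order in the IAO basis, by charge the IAO charge, at B3LYP-D3(BJ)/def2-SVP. The two boron bonds show B8-C5 with a bond order of 0.41 at the transition state and B8-N3 with a bond order of 0.61. The chain between boron's two partners shows C5-C2 with a bond order of 1.40 and C2-N3 with a bond order of 2.19.

How far have the two boron bonds travelled, then? B8-C5 has covered 65% of the way to its product bond order, and B8-N3 has covered 48% of the way to its product bond order. On average the two forming and breaking bonds stand at 56% of their change in bond order. Set side by side, the two bonds give a synchronicity of 0.85 at the transition state.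

And where on the path does that place the saddle point? The blind forecast that the transition state would be central holds: the transition state is central.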